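`c1cncc([C:5](c2cccnc2)=[O+:3][O-:6])c1.C[OH:4]>>C[O:4][C:5](c1cccnc1)(c1cccnc1)[O:3][OH:6]`

`FC(F)(F)[C:5](C(F)(F)F)=[O+:3][O-:6].C[OH:4]>>C[O:4][C:5](C(F)(F)F)(C(F)(F)F)[O:3][OH:6]`

One class holds both reactions shown: taken from left to right as drawn, either one is an addition of the O-H bond of a single water or alcohol molecule across a carbonyl oxide, computed in the gas phase.

The 3-pyridyl member and the trifluoromethyl member have one partner in common, methanol, and one reacting chain of atoms, C5, O3 and O6. On the left-hand side of each stand two molecules: the carbonyl oxide, in which C5 carries a double bond to O3, O3 a formal positive charge and the terminal O6 a formal negative charge; and methanol, whose O4 bears H4 and a methyl group. On the right-hand side of each stands one neutral molecule, in which C5 carries a methoxy group through O4 and a hydroperoxy group through O3, with the former H4 on O6. Two new bonds stand there: C5-O4 forms, and O6-H4 forms. O4-H4 is lost, C5-O3 drops to a single bond, and the formal charges on O3 and O6 are gone. The one group that is changed is the one on C5, present twice: two 3-pyridyl groups in the 3-pyridyl member, two trifluoromethyl groups in the trifluoromethyl member. On both sides of each reaction these groups sit directly on C5, an atom whose bonds change. In the 3-pyridyl member each group is joined to C5 by a ring carbon, and the ring nitrogen lies further off, one ring carbon away from that carbon. In the trifluoromethyl member each group is joined to C5 by its carbon, and the three fluorine atoms lie further off, on that carbon.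

Right-hand side less left-hand side, taken between the separate, relaxed molecules of the two sides: that is either member's reaction energy; only the medium changes; the reaction energies stay electronic and at B3LYP-D3(BJ)/def2-SVP; lower means further towards the negative; at 1.0 kcal/mol or less apart, two reaction energies are too close to call; structures are not part of the comparison: reactants and products are the gas-phase ones in both media. The 3-pyridyl member has a reaction energy of -41.1 kcal/mol in the gas phase, the trifluoromethyl member one of -60.3 kcal/mol; the two differ by 19.2 kcal/mol, with the trifluoromethyl member the lower. In a conductor-like polarizable continuum model of acetonitrile, -36.6 kcal/mol is computed as the reaction energy of the 3-pyridyl member, -57.8 kcal/mol as that of the trifluoromethyl member: a difference of 21.2 kcal/mol, and the trifluoromethyl member lies lower. On paper, the trifluoromethyl member's reaction forwards and the 3-pyridyl member's backwards add up to an exchange, whose energy is the trifluoromethyl member's reaction energy less the 3-pyridyl member's. The shifts from the gas phase to the conductor-like model of acetonitrile are +4.5 kcal/mol (the 3-pyridyl member) and +2.5 kcal/mol (the trifluoromethyl member); the difference was -19.2 kcal/mol and becomes -21.2 kcal/mol: a change of 2.0 kcal/mol. Within the class (132 counted pairs from 95 reactions), the median sizes are 6.8 kcal/mol for the shift of a reaction energy and 0.6 kcal/mol for the change of a difference; in eight pairs out of ten the change stays at 1.6 kcal/mol or less; 87 pairs can be ranked in the gas phase, and in the conductor-like model of acetonitrile the ranking is unchanged in 79, reversed in none and lost, as too close, in 8; this pair is part of that count. For one more pair from the class, take the difference in the conductor-like model of acetonitrile to be its value in the gas phase: within 1.6 kcal/mol of that value eight times out of ten; of the 87 ranked pairs the ranking survives in 79; for a single reaction energy the median shift is 6.8 kcal/mol, two times the difference's 0.6 kcal/mol or more; the counts compare one setting with the other and give no verdict on the continuum model. This pair's own difference changes by 2.0 kcal/mol between the two settings, outside the rule's 1.6 kcal/mol; the ranking is the same both times: the trifluoromethyl member lies lower in the gas phase and in the conductor-like model of acetonitrile.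

How often such an estimate holds was counted on some computed cases of the class; for further cases it may hold less often.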